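`N#C/[CH:2]=[CH:8]\[CH:4]=[CH2:9].N#C[C:1]#[CH:7]`

A cyano group sits on C2 and a second one on C1 in the reaction `N#C/[CH:2]=[CH:8]\[CH:4]=[CH2:9].N#C[C:1]#[CH:7]>>N#C[C@H:2]1[CH:8]=[CH:4][CH2:9][CH:7]=[C:1]1C#N`. As drawn, from left to right, this step is a Diels-Alder reaction with an alkyne as the dienophile. The diene is `N#C/[CH:2]=[CH:8]\[CH:4]=[CH2:9]`, an open chain of four carbons in the sequence C2, C8, C4, C9, with double bonds at C8-C2 and C9-C4 and a single bond at C4-C8. Its cyano group is the one substituent on the chain. C2 bears that group and one hydrogen, the inner carbons C8 and C4 bear one hydrogen each, and C9 is an unsubstituted methylene end. As drawn, the cyano group and C4 stand cis across the C8-C2 double bond. The dienophile is `N#C[C:1]#[CH:7]`, in which C1 and C7 share a triple bond. C1 bears the cyano group and C7 bears one hydrogen. Each partner therefore has a cyano group directly on a reacting end carbon, while C9 and C7 carry none. Two new bonds form: C2-C1 joins the two carbons that bear cyano groups, and C9-C7 joins the two that do not. In the same step, C4-C8 rises to a double bond, C9-C4 and C8-C2 each drop to a single bond, and the C7-C1 triple bond drops to a double bond. At the saddle point the reacting atoms form a ring of six atoms. The product `N#C[C@H:2]1[CH:8]=[CH:4][CH2:9][CH:7]=[C:1]1C#N` contains a new six-membered carbocycle with double bonds at C4-C8 and C7-C1. C2 is now a stereocentre bearing hydrogen and its cyano group, and C9 is a ring methylene group.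

Gas phase, electronic energies, barriers from the separated molecules; the geometries come from B3LYP-D3(BJ)/def2-SVP. From B3LYP-D3(BJ)/def2-SVP to B3LYP-D3(BJ)/def2-TZVP this step's barrier goes from 17.3 kcal/mol to 19.9 kcal/mol: by +2.6 kcal/mol. For that change the class's median is +2.5 kcal/mol over 78 steps computed alike; eight of ten lie between +1.6 kcal/mol and +3.1 kcal/mol; this step lies inside that span. A next step of this class computed alike: its barrier at B3LYP-D3(BJ)/def2-SVP plus the class's median, give or take 0.9 kcal/mol, is what to expect at B3LYP-D3(BJ)/def2-TZVP: it held in eight of ten or more of these steps. This step's own sum, 19.8 kcal/mol, misses its barrier at B3LYP-D3(BJ)/def2-TZVP by 0.1 kcal/mol: within the allowance; with nothing added the two barriers lie 2.6 kcal/mol apart; this step is itself among the 78 steps counted.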